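`[CH3:7][OH:9].CC(C)C[N:2]=[C:3](C)C`

Both reactions as drawn place a methanol molecule, `CO`, beside an imine whose carbon C3 bears two methyl groups and whose nitrogen N2 bears the group that varies. In the isobutyl member the imine is `CC(C)=NCC(C)C`, and the whole reaction is `[CH3:7][OH:9].CC(C)C[N:2]=[C:3](C)C>>[CH2:7]=[O:9].CC(C)C[NH:2][CH:3](C)C`. In the pentafluorophenyl member the imine is `C[C:3](C)=[N:2]c1c(F)c(F)c(F)c(F)c1F`, with the pentafluorophenyl ring on N2 in place of the isobutyl group. H7-C3 and H9-N2 form, H7-C7 and O9-H9 break, C7-O9 rises to a double bond and C3-N2 drops to a single bond. The products are formaldehyde, `[CH2:7]=[O:9]`, and a secondary amine, in the isobutyl case `CC(C)C[NH:2][CH:3](C)C`. The change therefore sits on an atom that gains a bond, N2, and next to the atom that receives H7, C3.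

The forecaster reasoned that the hydride-like motion of H7 onto C3 would be the demanding part. It reasoned that the isobutyl group would make the imine a reluctant acceptor of that hydrogen. The five fluorines should pull density away from the carbon-nitrogen double bond and make C3 more electrophilic. That effect should stabilize the transition state. A less basic N2 would take H9 less willingly. The forecaster judged this penalty to be the smaller term. The forecaster expected the pentafluorophenyl member to have the lower barrier by a stated gap.

Unless something else is named, an energy here is an electronic energy at ωB97M-V/def2-TZVP on geometries from B3LYP-D3(BJ)/def2-SVP in the gas phase, and a barrier is counted from the separated molecules. The blind forecast that the pentafluorophenyl member would have the lower barrier does not hold: the barrier in electronic energy above the separated molecules at ωB97M-V/def2-TZVP//B3LYP-D3(BJ)/def2-SVP in the gas phase for the isobutyl member, 28.6 kcal/mol, is lower than that for the pentafluorophenyl member, 34.8 kcal/mol. For the size of the separation, the blind forecast of 3.0 kcal/mol for the gap by which the pentafluorophenyl member would lie below the other, both barriers taken in electronic energy above the separated molecules at ωB97M-V/def2-TZVP//B3LYP-D3(BJ)/def2-SVP in the gas phase, came out 9.2 kcal/mol too large. In the calculation, the barrier in electronic energy above the separated molecules at ωB97M-V/def2-TZVP//B3LYP-D3(BJ)/def2-SVP in the gas phase of the isobutyl member lies 6.2 kcal/mol below that of the pentafluorophenyl member.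

Bond orders are Wiberg bond orders in the IAO basis, at B3LYP-D3(BJ)/def2-SVP. The varied group stands on N2. The next bond to ask about is H9-N2. In the optimised structures, H9-N2 at the transition state of the isobutyl member, 1.10 Å, is shorter than that bond at the transition state of the pentafluorophenyl member, 1.15 Å, and the share of its change in bond order that H9-N2 has made at the transition state of the isobutyl member, 72%, is larger than that at the transition state of the pentafluorophenyl member, 65%. The hydrogen H9 starts on O9, and the bond to ask about then is O9-H9. For this bond, O9-H9 at the transition state of the isobutyl member, 1.48 Å, is longer than that bond at the transition state of the pentafluorophenyl member, 1.36 Å, and the share of its change in bond order that O9-H9 has made at the transition state of the isobutyl member, 74%, is larger than that at the transition state of the pentafluorophenyl member, 65%. Within each member, at the transition state of the isobutyl member, O9-H9 and H9-N2 are about equally far along, and O9-H9 and H9-N2 are about equally far along at the transition state of the pentafluorophenyl member.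

The carbon side comes next, with H7 passing from C7 to C3. Here H7-C3 at the transition state of the pentafluorophenyl member, 1.49 Å, is shorter than that bond at the transition state of the isobutyl member, 1.54 Å. The two members are about the same in the H7-C7 distance, the share of its change in bond order that H7-C3 has made and the share of its change in bond order that H7-C7 has made, all at the transition state. Taking the members one at a time, H7-C7 and H7-C3 are about equally far along at the transition state of the isobutyl member, and at the transition state of the pentafluorophenyl member, H7-C7 and H7-C3 are about equally far along. Set against the carbon side, at the transition state of the isobutyl member, H9-N2 is further along than H7-C3, and at the transition state of the pentafluorophenyl member, H7-C3 is less advanced than H9-N2. On position along the path, the transition state is central in both members. The remaining point is where the step ends: in the calculation, the reaction energy in electronic energy between the separate, relaxed molecules of the two sides at ωB97M-V/def2-TZVP//B3LYP-D3(BJ)/def2-SVP in the gas phase for the pentafluorophenyl member, 0.6 kcal/mol, is lower than that for the isobutyl member, 2.3 kcal/mol.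

Which bond distance at the transition state goes with the barrier in this pair?

In this pair the lower barrier in electronic energy above the separated molecules at ωB97M-V/def2-TZVP//B3LYP-D3(BJ)/def2-SVP in the gas phase goes with the longer O9-H9 distance at the transition state.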